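The formyl member is drawn as `Fc1ccccc1[C:7]#[N+:1][S-:2].O=C[CH:8]=[CH2:6]>>O=C[C@H:8]1[S:2][N:1]=[C:7](c2ccccc2F)[CH2:6]1`, and the methyl member as `Fc1ccccc1[C:7]#[N+:1][S-:2].C[CH:8]=[CH2:6]>>C[C@H:8]1[S:2][N:1]=[C:7](c2ccccc2F)[CH2:6]1`. The pair shown is made of two reactions of a single class: from left to right as drawn, a 1,3-dipolar cycloaddition of a nitrile sulfide to an alkene each time.

The formyl member and the methyl member both begin from one nitrile sulfide, `Fc1ccccc1[C:7]#[N+:1][S-:2]`, in which C7 carries a fluorophenyl ring and a triple bond to N1, and N1 carries S2. Its partner on the left-hand side is an alkene with a terminal methylene carbon, C6, double-bonded to C8: `[CH2:6]=[CH:8]C=O` in the formyl member and `[CH2:6]=[CH:8]C` in the methyl member. Each right-hand side is a single molecule, `O=C[C@@H:8]1[CH2:6][C:7](c2ccccc2F)=[N:1][S:2]1` for the formyl member and `C[C@@H:8]1[CH2:6][C:7](c2ccccc2F)=[N:1][S:2]1` for the methyl member, built on a five-membered ring of three carbons, one nitrogen and one sulfur. Two new bonds stand there: C7-C6 forms and S2-C8 forms. C6-C8 drops to a single bond. C7-N1, triple on the left-hand side, is a double bond on the right-hand side. The formal charges on N1 and S2 are gone. The one group changed is the substituent on C8: a formyl group in the formyl member, a methyl group in the methyl member. On the left-hand side it stands on the alkene carbon C8; on the right-hand side it stands on the same atom, now a ring carbon bonded to S2 and C6. On both sides, then, the group is attached directly to an atom whose bonds change.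

Right-hand side less left-hand side, taken between the separate, relaxed molecules of the two sides: that is either member's reaction energy; two reaction energies within 1.0 kcal/mol of each other are too close to call; otherwise the more negative one is named as the lower; structures are not part of the comparison: reactants and products are those optimised at B3LYP-D3(BJ)/def2-SVP for both levels; neither the kind of energy nor the medium changes: each number is an electronic reaction energy in the gas phase. For the reaction energy at B3LYP-D3(BJ)/def2-SVP the calculation returns -43.7 kcal/mol for the formyl member and -45.8 kcal/mol for the methyl member; the methyl member's reaction energy is the lower of the two, by 2.1 kcal/mol. Taken at B3LYP-D3(BJ)/def2-TZVP, the reaction energy is -39.5 kcal/mol in the formyl member's case and -41.9 kcal/mol in the methyl member's: the methyl member is lower in reaction energy by 2.4 kcal/mol. The difference, the methyl member's reaction energy less the formyl member's, is what a formal exchange would cost or give: the methyl member's reaction forwards together with the formyl member's backwards. From B3LYP-D3(BJ)/def2-SVP to B3LYP-D3(BJ)/def2-TZVP, +4.2 kcal/mol is the shift of the formyl member's reaction energy and +3.9 kcal/mol that of the methyl member's; that takes the difference from -2.1 kcal/mol to -2.4 kcal/mol: a change of 0.3 kcal/mol. The count for this class covers 1,131 pairs built from 621 reactions: the median sizes are 3.6 kcal/mol for the shift of a reaction energy and 0.5 kcal/mol for the change of a difference; in eight pairs out of ten the change stays at 1.1 kcal/mol or less; of 879 pairs with a lower member at B3LYP-D3(BJ)/def2-SVP, that member is still the lower at B3LYP-D3(BJ)/def2-TZVP in 820, the other one in none, and the call is too close in 59; this pair is part of that count. Given a further pair from this class, estimate the difference at B3LYP-D3(BJ)/def2-TZVP by the one at B3LYP-D3(BJ)/def2-SVP; eight times out of ten the two lie within 1.1 kcal/mol; the lower member stays the lower in 820 of 879 pairs that can be ranked; the 0.5 kcal/mol of a difference compares with 3.6 kcal/mol for a reaction energy on its own: at least double; agreement between the two settings is counted; the accuracy of either level is a separate matter. Held against that rule, this pair's difference changes by 0.3 kcal/mol, within the rule's 1.1 kcal/mol; the methyl member stays the lower member, at B3LYP-D3(BJ)/def2-SVP and at B3LYP-D3(BJ)/def2-TZVP.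

How often such an estimate holds was counted on some computed cases of the class; for further cases it may hold less often.

With the geometries unchanged, a better level, ωB97M-V/def2-TZVP, gives reaction energies of -51.5 kcal/mol for the formyl member and -53.3 kcal/mol for the methyl member.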